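Methyl member: `C[C:8](=[CH2:3])[CH-:1][N+:6](C)=[CH2:4]>>C[C:8]1=[CH:1][N:6](C)[CH2:4][CH2:3]1`. Chloro member: `C[N+:6]([CH-:1][C:8](Cl)=[CH2:3])=[CH2:4]>>C[N:6]1[CH:1]=[C:8](Cl)[CH2:3][CH2:4]1`.

The two reactions shown share their class: either one, taken from left to right as drawn, is a 1,5-electrocyclisation of a C-vinyl azomethine ylide.

The methyl member and the chloro member share the same reacting atoms, C3, C8, C1, N6 and C4, so one account covers both. Left-hand side of each: an open chain. C3 is a methylene end double-bonded to C8, and C8 is singly bonded to C1. C1 carries a formal negative charge. N6 carries a formal positive charge and a double bond to C4, the other methylene end. Right-hand side of each: a neutral five-membered ring. The new bond is C4-C3, and it closes the ring. C8-C3 drops to a single bond, N6-C4 drops to a single bond, and C1-C8 rises to a double bond. The formal charges on C1 and N6 are gone. The one changed group: a methyl group in the methyl member, a chlorine atom in the chloro member. On each side it sits directly on C8, an atom whose bonds change.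

Which member has the lower, that is the more negative, reaction energy is said only for differences above 1.0 kcal/mol; the reaction energies compared come from the single level B3LYP-D3(BJ)/def2-SVP, for the gas phase; the four numbers rest on the structures optimised at B3LYP-D3(BJ)/def2-SVP, on which the harmonic frequencies are computed at the same level; right-hand side less left-hand side, taken between the reactant and the product, each at its lowest located minimum: that is either member's reaction energy; free energy is meant at 298.15 K, with each molecule as an ideal gas at 1 atm.

The reaction energies in electronic energy are -39.1 kcal/mol (the methyl member) and -36.3 kcal/mol (the chloro member), so that the methyl member lies 2.8 kcal/mol lower.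

In free energy, -36.2 kcal/mol is computed as the reaction energy of the methyl member, -33.2 kcal/mol as that of the chloro member; the difference comes to 3.0 kcal/mol, and the lower value belongs to the methyl member.

The difference, the chloro member's reaction energy less the methyl member's, is itself a reaction energy: that of a formal exchange, the chloro member's reaction run forwards and the methyl member's run backwards.

On going from electronic energy to free energy the reaction energy of the methyl member shifts by +2.9 kcal/mol, the one of the chloro member by +3.1 kcal/mol; with its sign, the difference is +2.8 kcal/mol before and +3.0 kcal/mol after the change, 0.2 kcal/mol apart.

For 154 counted pairs from 112 reactions of the class, this change of the kind of energy shifts a reaction energy by 2.7 kcal/mol and the difference within a pair by 0.3 kcal/mol, median sizes; in eight pairs out of ten the difference changes by at most 0.8 kcal/mol; a lower member is named in electronic energy in 132 pairs; in free energy that member stays lower in 125, gives way in none, and the call is too close in 7; this pair is one of the pairs counted for the class.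

For one more pair from the class, estimate the difference in free energy by the one in electronic energy; eight times out of ten the two lie within 0.8 kcal/mol; in 125 of the 132 ranked pairs the lower member stays the same; a difference changes by 0.3 kcal/mol in the median, a reaction energy on its own shifts by 2.7 kcal/mol: at least twice as much; the counts compare one setting with the other and give no verdict on the harmonic treatment.

For this pair the rule is off by 0.2 kcal/mol, a miss within the 0.8 kcal/mol that covers eight pairs in ten; in electronic energy as in free energy, the lower reaction energy belongs to the methyl member.

How often such an estimate holds was counted on some computed cases of the class; for further cases it may hold less often.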